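The first reaction is drawn as `C[CH-:8]/[NH+:5]=[CH:2]\[N:7]=[CH2:11]>>C[CH:8]1[CH2:11][N:7]=[CH:2][NH:5]1`, and the second reaction as `C[CH-:10]/[O+]=[C:3](/O)[CH3:13]>>C[CH2:10]O[C:3](O)=[CH2:13]`. Neither drawing holds a second reagent, a catalyst or a solvent: each shows one species on the left of its arrow and one on the right. Each left-hand species carries a formal plus charge next to a formal minus charge, and each right-hand species carries neither. Before any calculation comes into it, I want from each drawing what I want from any scheme handed to me: which atoms are joined, which bonds change, and what stands at the end that was absent at the start.

The first reaction starts from the open chain `C[CH-:8]/[NH+:5]=[CH:2]\[N:7]=[CH2:11]`. Read it from the left. A methyl group sits on C8, a carbon with one hydrogen and the formal minus charge. C8 is joined to N5, a nitrogen with one hydrogen and the formal plus charge. N5 carries a double bond to C2, a carbon with one hydrogen. C2 is joined to N7, a nitrogen with no hydrogen at all, and N7 carries a double bond to C11, a methylene end. Five heavy atoms make up the chain, with a methyl branch beside one end and a carbon at each end. What the drawing asks for is that the two ends meet. C8-C11 forms, and it is the one new bond in the drawing. C8 keeps its methyl group and its hydrogen and takes on the methylene carbon as a neighbour. C11-N7 drops to a single bond. C2-N7 rises to a double bond. On the left of the arrow the double bond at C2 points toward N5, and on the right it points toward N7. C8-N5 is a single line on both sides of the arrow, and I leave it at that. Both formal charges have gone on the right. The product is `C[CH:8]1[CH2:11][N:7]=[CH:2][NH:5]1`. It is a five-membered ring of three carbons and two nitrogens, with one methyl branch and one carbon-nitrogen double bond in the ring. What stands at the end that was absent at the start is that ring, and a neutral molecule with a hydrogen still on one of its nitrogens.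

The level is ωB97M-V/def2-TZVP on geometries from B3LYP-D3(BJ)/def2-SVP in the gas phase throughout; each barrier is counted from the minimum at the reactant end of the path. Temperature 298.15 K; zero-point and thermal terms from a frequency calculation at B3LYP-D3(BJ)/def2-SVP. Every hydrogen stays on its atom in the first reaction: C8 holds one, N5 one, C2 one, C11 two and the methyl group three, eight bonds to hydrogen on each side of the arrow. For the first reaction, in kcal/mol: 3.9 in electronic energy, 3.8 with zero-point energy, 3.2 as an enthalpy, 4.4 as a free energy (harmonic, 1 atm), 4.5 as a free energy (low modes after Grimme, 1 M).

The second reaction starts from `C[CH-:10]/[O+]=[C:3](/O)[CH3:13]`, an open chain with an oxygen in it. C10 is a carbon with one hydrogen, a methyl group and the formal minus charge. It is joined to an oxygen with the formal plus charge, and that oxygen carries a double bond to C3. C3 also bears a hydroxyl group and a methyl group, and C13 is the carbon of that methyl group. I give one of the three hydrogens on C13 a name of its own, H13. The heavy atoms keep their neighbours from left to right of the arrow: C13 stays on C3, C3 stays on the oxygen, and the oxygen stays on C10. H13 is what moves. C13-H13 breaks, C10-H13 forms, and H13 has crossed from one side of the oxygen to the other. C3-C13 rises to a double bond. On the left of the arrow the double bond at C3 points toward the oxygen, and on the right it points toward C13. The product is `C[CH2:10]O[C:3](O)=[CH2:13]`. C10 now holds two hydrogens and sits in an ethyl group on the oxygen, C13 is a methylene end, and C3 keeps its hydroxyl group. What stands at the end that was absent at the start is a carbon-carbon double bond with two oxygens on one of its carbons, in a neutral open-chain molecule. Counted off the drawing, eight bonds to hydrogen stand on each side of the arrow, and H13 is in one of them on both sides, with a new carbon as its partner. For the second reaction, in kcal/mol: 2.2 in electronic energy, 0.8 with zero-point energy, 0.1 as an enthalpy, 1.6 as a free energy (harmonic, 1 atm), 1.5 as a free energy (low modes after Grimme, 1 M).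

Each arrow in the two drawings runs from one species with a plus and a minus on it to one neutral species. Moving the standard state from 1 atm to 1 M leaves both free-energy barriers as they are: in each reaction one species goes in and one saddle point comes out. Apart from the standard state, the last step moves the first reaction's barrier by about 0.0 and the second's by about -0.1 kcal/mol: the low modes' treatment after Grimme.

Lay the two drawings next to each other. Each left-hand species has four carbons and two other heavy atoms: two nitrogens in the first reaction, two oxygens in the second. Each bears a methyl group on the carbon with the minus charge, and in each that carbon is joined directly to the atom with the plus charge. The differences are just as plain. The first reaction joins a carbon to a carbon and closes a ring, while the second reaction moves one hydrogen from carbon to carbon and leaves an open chain. Both right-hand species are neutral, and both keep all six heavy atoms. Read off the two drawings, one or more of the bonds that form or break in the second reaction end at a hydrogen atom, in the first reaction none does; both start from one molecule and end as one; the two are paired because their electronic barriers lie within 5.0 kcal/mol, their heavy atoms within three, they share no molecule and are not of one class. The first reaction's barrier is the higher in both: by 1.7 kcal/mol in electronic energy and by 3.0 kcal/mol in free energy (low modes after Grimme, 1 M), a gap wider by 1.3 kcal/mol. Zero-point energy changes the first reaction's barrier less the second's by +1.3, the step to enthalpy by +0.1, the step to free energy by -0.3 and the last step by +0.2 kcal/mol: +1.3 kcal/mol in all, from +1.7 kcal/mol in electronic energy to +3.0 kcal/mol in free energy (low modes after Grimme, 1 M); a plus raises the first reaction's barrier against the second's. The largest of the four parts is that of zero-point energy; among pairs of this kind (a hydrogen at the changing bonds in one reaction alone; both from one molecule to one) drawn as this one is, computed alike, in which one step leads at all, it is that step in 74 of every 100. With zero-point energy the second reaction's barrier changes by -1.4 and the first reaction's by -0.1 kcal/mol: the lower step, by 1.3 kcal/mol, is the second reaction's. C13-H13 sits on the methyl group at C3 in the second reaction, the group that ends as the methylene end of the new double bond. In the calculation, the first reaction has eight modes above 2,500 cm-1 in the reactant and eight at the saddle point; the second has eight and seven; in both the first count equals the number of bonds to hydrogen atoms; C13-H13, the one bond to hydrogen that breaks in the second reaction, stands beside one such mode that is missing at its saddle point; the first reaction has no bond to hydrogen that breaks and keeps every such mode. With the stretches of the bonds to hydrogen set apart from everything else, the first reaction's zero-point step has +0.1 from the modes above 2,500 cm-1 and -0.2 kcal/mol from all other modes together, the second's -4.2 and +2.8 kcal/mol: the part of the modes above 2,500 cm-1 is the lower in the second reaction, by 4.3 kcal/mol. For the pair drawn here, the zero-point step is the lower where a hydrogen is among the atoms whose bonds form or break, as in 79 of 100 pairs of this kind; here every pair of the kind is counted, whichever step leads, and only the two zero-point steps are compared. The modes above 2,500 cm-1 are the stretches of the bonds to hydrogen; in the second reaction the hydrogen whose bond breaks has no such stretch at the saddle point, and that stretch's zero-point energy comes off the barrier; all other modes together take back 3.0 kcal/mol of the 4.3 kcal/mol that the modes above 2,500 cm-1 put between the two zero-point steps.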